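Start with what the drawing commits us to: `CC(C)(C)[N:3]=[N+:2]=[N-:1].CO[C:5](C)=[CH2:6]>>CO[C@@:5]1(C)[N:3](C(C)(C)C)[N:2]=[N:1][CH2:6]1`. In the azide, N3 is the nitrogen that carries the tert-butyl group, N2 is the central nitrogen with the formal positive charge, and N1 is the terminal nitrogen with the formal negative charge. In the alkene, C5 carries a methoxy group and a methyl group, and C6 is a methylene end. The product joins the two substituted atoms: N3-C5 is a new bond, and N1-C6 is the other new bond. Two bonds form, and N1, N2, N3, C5 and C6 make up a ring of five atoms in the product as drawn. N3-N2 drops to a single bond, and C5-C6 drops to a single bond.

The step drawn here, read from left to right, is a 1,3-dipolar cycloaddition of an azide to an alkene.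

What has to be known before a barrier for this step means anything? To begin with, where its structures come from. The saddle point and the minima on both sides were optimised at B3LYP-D3(BJ)/def2-SVP, and at that saddle point the reacting atoms form a ring of five atoms. Every other level here is a single point on those geometries. A barrier is always a barrier at some level, so what is still open? How far does the number differ from level to level for this one saddle point? Which way does each shift go? And what becomes of the reaction energy? Unless something else is named, barriers are counted from the separated molecules and given in electronic energy, in the gas phase, at B3LYP-D3(BJ)/def2-SVP.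

The shifts come before the barriers themselves. Begin with a change of functional and basis set at once: in electronic energy in the gas phase, the change from B3LYP-D3(BJ)/def2-SVP to M06-2X/6-31G(d)//B3LYP-D3(BJ)/def2-SVP raises the barrier, counted from the separated molecules, by 3.5 kcal/mol. A different basis set on that same functional is the next case to check: in electronic energy in the gas phase, the change from B3LYP-D3(BJ)/def2-SVP to M06-2X/6-311+G(d,p)//B3LYP-D3(BJ)/def2-SVP raises the barrier, counted from the separated molecules, by 6.1 kcal/mol. The remaining case keeps the basis set of the optimisation and changes the functional: in electronic energy in the gas phase, the change from B3LYP-D3(BJ)/def2-SVP to ωB97X-D/def2-SVP//B3LYP-D3(BJ)/def2-SVP raises the barrier, counted from the separated molecules, by 3.7 kcal/mol.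

So where do the barriers themselves stand? The calculation starts from a barrier of 15.1 kcal/mol at B3LYP-D3(BJ)/def2-SVP in the gas phase, in electronic energy, above the separated molecules. Next in the same order comes a barrier of 18.6 kcal/mol at M06-2X/6-31G(d)//B3LYP-D3(BJ)/def2-SVP in the gas phase, in electronic energy, above the separated molecules. After it stands a barrier of 21.2 kcal/mol at M06-2X/6-311+G(d,p)//B3LYP-D3(BJ)/def2-SVP in the gas phase, in electronic energy, above the separated molecules. The last of the four is a barrier of 18.8 kcal/mol at ωB97X-D/def2-SVP//B3LYP-D3(BJ)/def2-SVP in the gas phase, in electronic energy, above the separated molecules.

Does the far end of the path need the same care? The product side has to be asked about separately, in the same order of levels. The series opens with a reaction energy of -22.4 kcal/mol at B3LYP-D3(BJ)/def2-SVP in the gas phase, in electronic energy, between the separate, relaxed molecules of the two sides. Next stands a reaction energy of -30.7 kcal/mol at M06-2X/6-31G(d)//B3LYP-D3(BJ)/def2-SVP in the gas phase, in electronic energy, between the separate, relaxed molecules of the two sides. Then comes a reaction energy of -26.5 kcal/mol at M06-2X/6-311+G(d,p)//B3LYP-D3(BJ)/def2-SVP in the gas phase, in electronic energy, between the separate, relaxed molecules of the two sides. The series closes with a reaction energy of -29.9 kcal/mol at ωB97X-D/def2-SVP//B3LYP-D3(BJ)/def2-SVP in the gas phase, in electronic energy, between the separate, relaxed molecules of the two sides.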